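`CCOC(=O)[N:6]=[S@:1](C)[CH2:7][CH3:3]`

An ethoxycarbonyl group sits on N6 and an ethyl group on S1 in the reaction `CCOC(=O)[N:6]=[S@:1](C)[CH2:7][CH3:3]>>CCOC(=O)[NH:6][S:1]C.[CH2:7]=[CH2:3]`. As drawn, from left to right, this step is a syn elimination of a sulfilimine over five centres, the nitrogen taking the beta hydrogen, giving an alkene and a sulfenamide. The reactant, `CCOC(=O)[N:6]=[S@:1](C)[CH2:7][CH3:3]`, is one molecule: S1 carries a methyl group as well, is drawn with a double bond to N6 and bears a stereo mark. Within the ethyl group, C7 is the methylene carbon bonded to S1 and C3 is the terminal carbon, with three hydrogens, H3 among them. N6 and H3 are linked in the reactant through S1, C7 and C3. The product side has two molecules. One, `CCOC(=O)[NH:6][S:1]C`, is the sulfenamide, with a single bond between sulfur and nitrogen and no stereo mark at sulfur. The other, `[CH2:7]=[CH2:3]`, is ethene, built from C7 and C3 with two hydrogens on each. No formal charge is drawn on any atom on either side. H3-N6 forms as a new bond. H3-C3 breaks, and C7-S1 breaks in the same step. C3-C7 rises to a double bond. Counting a double bond as two, S1 has four bonds in the reactant and two in the sulfenamide. Geometries, harmonic frequencies and energies are all computed at B3LYP-D3(BJ)/def2-SVP in the gas phase; throughout this class one molecule becomes two; both reaction energies are taken between the separate, relaxed molecules of the two sides, the reactant side's energy being taken off the product side's. For this step the calculation gives a reaction energy of -5.5 kcal/mol in electronic energy and of -7.9 kcal/mol with zero-point energy: its correction is -2.4 kcal/mol. Every vibration keeps some energy even at absolute zero, its zero-point energy, and the correction is the change of that energy; where one molecule splits, some of its vibrations turn into translation and rotation of the two parts, which takes from the product side's zero-point energy. For the 8,900 computed steps of whatever class in which one molecule becomes two, the largest with 27 non-hydrogen atoms, the median of the corrections is -3.7 kcal/mol and four in five fall between -5.0 kcal/mol and -2.4 kcal/mol; without a class to go by, the rule by the count of molecules gives the estimate: the electronic reaction energy less 3.7 kcal/mol, with a margin of 1.3 kcal/mol. For the 95 steps counted in this class alone the correction has a median of -2.6 kcal/mol and spans -3.0 kcal/mol to -2.3 kcal/mol in four cases of five; this step lies inside that range. To estimate the reaction energy with zero-point energy of a further step of this class, take 2.6 kcal/mol off its electronic reaction energy and allow a margin of 0.4 kcal/mol, and at least four in five of the counted corrections lie that near the median; the two margins come from how far the corrections scatter; the error of the level itself is in neither. The rule by the count of molecules, worked on this step, gives -9.2 kcal/mol where the calculation has -7.9 kcal/mol: 1.3 kcal/mol apart, inside that rule's margin of 1.3 kcal/mol. By the class's rule the estimate is -5.5 kcal/mol less 2.6 kcal/mol, or -8.1 kcal/mol: a gap of 0.2 kcal/mol to the computed -7.9 kcal/mol, inside that rule's margin of 0.4 kcal/mol; on this step the class's rule is the closer of the two.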